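Start with the groups on and next to the reacting atoms, as you can read them in this reaction: `O=c1o[cH:6][c:4](C(F)(F)F)[cH:1][cH:2]1.COB(OC)[C:5]#[CH:7]>>COB(OC)[C:5]1=[CH:7][C@@H:2]2C(=O)O[C@H:6]1[C:4](C(F)(F)F)=[CH:1]2`. The step drawn here, read from left to right, is a Diels-Alder reaction of a 2-pyrone with an alkyne.

What is the pyrone? It is a six-membered ring of five carbons and one oxygen, with a carbonyl group on the carbon beside that oxygen. What sits at its reacting atoms? C2 carries a hydrogen and is bonded to the carbonyl carbon. C6 carries a hydrogen and is bonded to the ring oxygen. The trifluoromethyl group stands on C4, the neighbour of C6, and C1, between C4 and C2, carries a hydrogen.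

And the alkyne? It is dimethyl ethynylboronate: C5 carries a boron atom with two methoxy groups, and C7 carries a hydrogen.

Which bonds are new on the product side? C2-C7 forms and C6-C5 forms. You can read the orientation straight from those labels: the boron-bearing alkyne carbon is joined to the carbon beside the ring oxygen.

What is gone? No link between two atoms disappears, and nothing leaves either partner. C2-C1 drops to a single bond, C4-C6 drops to a single bond, and C1-C4 rises to a double bond. C7-C5, a triple bond in the alkyne, stands as a double bond in the product.

What have you got then? The product is a bridged bicycle. C2 and C6 are its bridgeheads, each with four single bonds, one of them to hydrogen. Three bridges of two atoms join them: C7 with C5, C1 with C4, and the carbonyl carbon with the ring oxygen.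

One set of geometries, optimised at B3LYP-D3(BJ)/def2-SVP, serves both levels; by reaction energy is meant the difference between the separate, relaxed molecules of the two sides; the energies are electronic, in the gas phase. For this step the calculation gives a reaction energy of -35.6 kcal/mol at B3LYP-D3(BJ)/def2-SVP and of -36.5 kcal/mol at ωB97M-V/def2-TZVP; the shift is -0.9 kcal/mol. Over 389 counted steps of this class, the shift has a median of -2.1 kcal/mol, eight of ten from -3.2 kcal/mol to -1.2 kcal/mol; this step, one of those counted, lies over that span. On a further step of the class, the estimate of the reaction energy at ωB97M-V/def2-TZVP is the value at B3LYP-D3(BJ)/def2-SVP less 2.1 kcal/mol, usually to within 1.1 kcal/mol (how far the span above reaches from its median); the margin is on the shift between the two levels alone, not on how accurate either level is. This step by the rule: -35.6 kcal/mol less 2.1 kcal/mol comes to -37.7 kcal/mol; at ωB97M-V/def2-TZVP the calculation gives -36.5 kcal/mol, 1.2 kcal/mol away, outside the margin.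

How often such an estimate holds was counted on some computed cases of the class; for further cases it may hold less often.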